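`O=C[C:6]([CH:2]=[CH2:4])=[CH2:9].C1CC1[CH:1]=[S:3]`

Bonds to make: C9-C1 and C4-S3, in the step `O=C[C:6]([CH:2]=[CH2:4])=[CH2:9].C1CC1[CH:1]=[S:3]>>O=C[C:6]1=[CH:2][CH2:4][S:3][C@H:1](C2CC2)[CH2:9]1`. Nothing is drawn as breaking outright. C9-C6, C2-C4 and C1-S3 each drop to a single bond, and C6-C2 rises to a double bond. As drawn, from left to right, this step is a hetero-Diels-Alder reaction of a diene with a thiocarbonyl compound.

Reading the partners: the diene `[CH2:4]=[CH:2][C:6](=[CH2:9])C=O` carries the aldehyde group on C6, and C9 and C4 are its two ends. The thiocarbonyl compound `[S:3]=[CH:1]C1CC1` carries the cyclopropyl group on C1, and S3 is the other atom of its double bond. The product `O=C[C:6]1=[CH:2][CH2:4][S:3][C@H:1](C2CC2)[CH2:9]1` has a new ring of six members, running C6, C2, C4, S3, C1, C9, with the aldehyde group still on C6 and the cyclopropyl group on C1.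

The saddle point and the minima on both sides were optimised at B3LYP-D3(BJ)/def2-SVP in the gas phase. At the saddle point the reacting atoms form a ring of six atoms, endo with cyclopropyl as the reference group. Every other level in these notes is a single point on those structures. Open questions: how high is the barrier at each level, what reaction energy goes with it, and how far does each single point stand from the geometry's own level?

The level is B3LYP-D3(BJ)/def2-SVP in the gas phase, the energies are given in electronic energy and a barrier is counted from the separated molecules, unless something else is named.

The optimised structures themselves carry a barrier of 2.3 kcal/mol in electronic energy above the separated molecules at B3LYP-D3(BJ)/def2-SVP in the gas phase. Same functional, other basis set, on the same geometries, brings a barrier of 2.7 kcal/mol in electronic energy above the separated molecules at B3LYP-D3(BJ)/6-31G(d)//B3LYP-D3(BJ)/def2-SVP in the gas phase. Another functional and basis set make the third level, which brings a barrier of 8.4 kcal/mol in electronic energy above the separated molecules at ωB97M-V/def2-TZVP//B3LYP-D3(BJ)/def2-SVP in the gas phase. The fourth level yields a barrier of 8.4 kcal/mol in electronic energy above the separated molecules at ωB97X-D/6-311+G(d,p)//B3LYP-D3(BJ)/def2-SVP in the gas phase.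

Now the reaction energies, in the same order of levels. The geometry's own level carries a reaction energy that comes to -41.7 kcal/mol in electronic energy between the separate, relaxed molecules of the two sides at B3LYP-D3(BJ)/def2-SVP in the gas phase. The other basis set gives a reaction energy that comes to -40.9 kcal/mol in electronic energy between the separate, relaxed molecules of the two sides at B3LYP-D3(BJ)/6-31G(d)//B3LYP-D3(BJ)/def2-SVP in the gas phase. The third level brings a reaction energy that comes to -44.6 kcal/mol in electronic energy between the separate, relaxed molecules of the two sides at ωB97M-V/def2-TZVP//B3LYP-D3(BJ)/def2-SVP in the gas phase. The fourth yields a reaction energy that comes to -44.7 kcal/mol in electronic energy between the separate, relaxed molecules of the two sides at ωB97X-D/6-311+G(d,p)//B3LYP-D3(BJ)/def2-SVP in the gas phase.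

Back to the barrier, and to how far each single point stands from the geometry's own level. For the other basis set, in electronic energy in the gas phase, the change from B3LYP-D3(BJ)/def2-SVP to B3LYP-D3(BJ)/6-31G(d)//B3LYP-D3(BJ)/def2-SVP moves the barrier, counted from the separated molecules, by 0.4 kcal/mol: the two values count as about the same. For the third level, in electronic energy in the gas phase, the change from B3LYP-D3(BJ)/def2-SVP to ωB97M-V/def2-TZVP//B3LYP-D3(BJ)/def2-SVP raises the barrier, counted from the separated molecules, by 6.1 kcal/mol. For the fourth, in electronic energy in the gas phase, the change from B3LYP-D3(BJ)/def2-SVP to ωB97X-D/6-311+G(d,p)//B3LYP-D3(BJ)/def2-SVP raises the barrier, counted from the separated molecules, by 6.1 kcal/mol.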